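`C/[N:6]=[CH:4]/[CH:7]=[C:9](/C#N)[CH3:1]`

Let me start with the bonds. H1-N6 has to form and H1-C1 has to break, in `C/[N:6]=[CH:4]/[CH:7]=[C:9](/C#N)[CH3:1]>>C[NH:6]/[CH:4]=[CH:7]\[C:9](C#N)=[CH2:1]`. As drawn, from left to right, this step is a [1,5] sigmatropic shift of hydrogen from a methyl group, cis to the imine carbon and facing the lone pair of nitrogen, to the nitrogen of a 1-azadiene, giving a dienamine. I read along the chain. H1 is bonded to C1, the carbon of the methyl group on C9. C9 also carries the cyano group and is bonded to C7. C7 is bonded to C4, and C4 is double-bonded to N6, which carries the other methyl group. Moving H1 means the drawn bonds of that chain must change as well. C1-C9 rises to a double bond. C7-C4 rises to a double bond. C9-C7 drops to a single bond. C4-N6 drops to a single bond. That settles the drawing, and I commit to it.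

Now the structures behind the energies. The saddle point and the minima on both sides were optimised at B3LYP-D3(BJ)/def2-SVP in the gas phase. Every other level is a single point on those structures. So what do I ask? How high is the barrier? Where does the product stand against the reactant? How far do both numbers differ from level to level?

Unless the sentence names something else, read every energy as electronic energy at B3LYP-D3(BJ)/def2-SVP in the gas phase and every barrier as measured from the reactant at its lowest located minimum. The calculation gives a barrier of 26.4 kcal/mol in electronic energy above the reactant at its lowest located minimum at B3LYP-D3(BJ)/def2-SVP in the gas phase. For the two ends of the step I note a reaction energy of 0.0 kcal/mol in electronic energy between the reactant and the product, each at its lowest located minimum at B3LYP-D3(BJ)/def2-SVP in the gas phase. Those are my reference numbers.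

I go through the other levels now, one functional after another, one basis set after another. I take M06-2X/6-311+G(d,p) next. What does it make of the same saddle point? I write down a barrier of 30.3 kcal/mol in electronic energy above the reactant at its lowest located minimum at M06-2X/6-311+G(d,p)//B3LYP-D3(BJ)/def2-SVP in the gas phase. With B3LYP-D3(BJ)/def2-SVP as the reference, M06-2X/6-311+G(d,p)//B3LYP-D3(BJ)/def2-SVP gives a barrier, counted from the reactant at its lowest located minimum, that is 3.9 kcal/mol higher, in electronic energy in the gas phase. For the two ends I write down a reaction energy of 1.5 kcal/mol in electronic energy between the reactant and the product, each at its lowest located minimum at M06-2X/6-311+G(d,p)//B3LYP-D3(BJ)/def2-SVP in the gas phase.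

Next on my list is M06-2X/def2-TZVP. Here I get a barrier of 30.7 kcal/mol in electronic energy above the reactant at its lowest located minimum at M06-2X/def2-TZVP//B3LYP-D3(BJ)/def2-SVP in the gas phase. With B3LYP-D3(BJ)/def2-SVP as the reference, M06-2X/def2-TZVP//B3LYP-D3(BJ)/def2-SVP gives a barrier, counted from the reactant at its lowest located minimum, that is 4.3 kcal/mol higher, in electronic energy in the gas phase. The ends of the step carry a reaction energy of 1.1 kcal/mol in electronic energy between the reactant and the product, each at its lowest located minimum at M06-2X/def2-TZVP//B3LYP-D3(BJ)/def2-SVP in the gas phase.

Then I turn to ωB97X-D/def2-SVP. What barrier comes out here? This level has a barrier of 27.9 kcal/mol in electronic energy above the reactant at its lowest located minimum at ωB97X-D/def2-SVP//B3LYP-D3(BJ)/def2-SVP in the gas phase. With B3LYP-D3(BJ)/def2-SVP as the reference, ωB97X-D/def2-SVP//B3LYP-D3(BJ)/def2-SVP gives a barrier, counted from the reactant at its lowest located minimum, that is 1.5 kcal/mol higher, in electronic energy in the gas phase. The ends carry a reaction energy of 0.4 kcal/mol in electronic energy between the reactant and the product, each at its lowest located minimum at ωB97X-D/def2-SVP//B3LYP-D3(BJ)/def2-SVP in the gas phase.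

One level remains, ωB97X-D/def2-TZVP. I write down a barrier of 30.6 kcal/mol in electronic energy above the reactant at its lowest located minimum at ωB97X-D/def2-TZVP//B3LYP-D3(BJ)/def2-SVP in the gas phase. The ends of the step carry a reaction energy of 1.8 kcal/mol in electronic energy between the reactant and the product, each at its lowest located minimum at ωB97X-D/def2-TZVP//B3LYP-D3(BJ)/def2-SVP in the gas phase. With B3LYP-D3(BJ)/def2-SVP as the reference, ωB97X-D/def2-TZVP//B3LYP-D3(BJ)/def2-SVP gives a barrier, counted from the reactant at its lowest located minimum, that is 4.2 kcal/mol higher, in electronic energy in the gas phase.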